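`C[C:8](=[O:7])[C:1](c1ccccn1)=[C:6]=[O:10].C[C:5]#[CH:3]>>C[c:8]1[o:7][c:5](C)[cH:3][c:6](=[O:10])[c:1]1-c1ccccn1`

`COC[C:1](=[C:6]=[O:10])[C:8](C)=[O:7].C[C:5]#[CH:3]>>COC[c:1]1[c:6](=[O:10])[cH:3][c:5](C)[o:7][c:8]1C`

Taken from left to right as drawn, the one reaction is a [4+2] cycloaddition of an alpha-oxoketene with an alkyne to a 4H-pyran-4-one and so is the other.

Both reactions have the same alkyne on the left-hand side, with a methyl group on C5 and a hydrogen atom on C3. Both also have the same skeleton in the other partner: C1 is bonded to the ketene carbon C6, which carries O10, and to C8, the carbonyl carbon of an acetyl group with O7. The right-hand side of each reaction is one molecule. Its new ring has six members, five carbon atoms and one oxygen atom. Read along that ring, the atoms run C1, C6, C3, C5, O7, C8 and back to C1. The right-hand side has two bonds that the left-hand side lacks: O7-C5, which joins the carbonyl oxygen to the alkyne carbon bearing the methyl group, and C6-C3, which joins the ketene carbon to the alkyne carbon bearing hydrogen. O7-C8 drops to a single bond, C1-C6 drops to a single bond, and C5-C3 drops to a double bond; C8-C1 rises to a double bond. The group that is changed is the one on C1: in the 2-pyridyl member a 2-pyridyl group, bonded through the ring carbon next to the nitrogen, and in the methoxymethyl member a methoxymethyl group, bonded through its methylene carbon. On both sides it stands on C1, an atom whose own bonds change and which is next to C6, one end of the new bond C6-C3.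

Two reaction energies within 1.0 kcal/mol of each other are too close to call; otherwise the more negative one is named as the lower; the structures of reactants and products were optimised once, in the gas phase, and both media use them; what is compared throughout is the electronic reaction energy at B3LYP-D3(BJ)/def2-SVP; a reaction energy is, for both members, the difference between the separate, relaxed molecules of the two sides, left-hand side subtracted from right-hand side. The 2-pyridyl member's reaction energy in the gas phase amounts to -62.1 kcal/mol, the methoxymethyl member's to -64.9 kcal/mol; the difference comes to 2.8 kcal/mol, and the lower value belongs to the methoxymethyl member. The 2-pyridyl member has a reaction energy of -61.6 kcal/mol in a conductor-like polarizable continuum model of toluene, the methoxymethyl member one of -64.1 kcal/mol; the methoxymethyl member's reaction energy is the lower of the two, by 2.5 kcal/mol. The methoxymethyl member's reaction energy less the 2-pyridyl member's equals the energy of an exchange on paper, in which the methoxymethyl member's reaction runs forwards and the 2-pyridyl member's backwards. On going from the gas phase to the conductor-like model of toluene the reaction energy of the 2-pyridyl member shifts by +0.5 kcal/mol, the one of the methoxymethyl member by +0.8 kcal/mol; with its sign, the difference is -2.8 kcal/mol before and -2.5 kcal/mol after the change, 0.3 kcal/mol apart. From 229 reactions of this class 333 pairs were formed and counted: the median shift of a reaction energy is 0.6 kcal/mol in size, the median change of a difference 0.2 kcal/mol; eight in ten differences change by 0.5 kcal/mol or less; 217 pairs can be ranked in the gas phase, and in the conductor-like model of toluene the ranking is unchanged in 207, reversed in none and lost, as too close, in 10; this pair was itself counted. If the pair is a new one of this class, take the difference as it stands in the gas phase and use that value in the conductor-like model of toluene: eight pairs out of ten stay within 0.5 kcal/mol; the lower member stays the lower in 207 of 217 pairs that can be ranked; one reaction energy alone shifts by 0.6 kcal/mol in the median, at least double the 0.2 kcal/mol of a difference; what is measured is the change of medium, not the error of the continuum model. This pair's own difference changes by 0.3 kcal/mol between the two settings, within the rule's 0.5 kcal/mol; and the methoxymethyl member keeps the lower reaction energy from the gas phase to the conductor-like model of toluene.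

How often such an estimate holds was counted on some computed cases of the class; for further cases it may hold less often.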